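Start with the groups at the two ends of the chain in `C/[N:3]=[CH:4]/[N-:9][N+:5]#[C:7]c1ccc(Br)cc1>>C[n:3]1[cH:4][n:9][n:5][c:7]1-c1ccc(Br)cc1`: a para-bromophenyl group sits on C7 and a methyl group sits on N3. As drawn, from left to right, this step is a ring closure of an N-imidoyl nitrile imine to a 4H-1,2,4-triazole. In the reactant, C7 is bonded to its aryl group and, by a triple bond as drawn, to N5, the nitrogen with the formal positive charge. N3 is an imine nitrogen, double-bonded to C4, and C4 carries one hydrogen. C4 is also bonded to N9, which bears the formal negative charge and is joined to N5. The one new bond as drawn is C7-N3, and it closes the chain into a five-membered ring. In the same step, C4-N3 drops to a single bond and N9-C4 rises to a double bond. C7-N5 is a double bond in the product when that ring is written with alternating bonds. The product has no formal charges, and its N3 has three carbon neighbours: the methyl carbon, C4 and C7. Every structure stays as optimised in the gas phase; a solvent model changes the energy alone; one level serves throughout, B3LYP-D3(BJ)/def2-SVP, and the energies are electronic; as its zero a barrier has the reactant at its lowest located minimum. For this step the calculation gives a barrier of 6.0 kcal/mol in the gas phase and of 6.3 kcal/mol in a conductor-like polarizable continuum model of acetonitrile, a shift of +0.3 kcal/mol with the change of medium. Across the 65 steps counted in this class, the barrier shifts by a median of +0.9 kcal/mol, in eight of ten steps by +0.1 kcal/mol to +1.4 kcal/mol; this step belongs to those counted and lies within that span. Turning to a further step of this class, add 0.9 kcal/mol to the value in the gas phase, and the result estimates that step's barrier in the conductor-like model of acetonitrile, plus or minus 0.8 kcal/mol (so far does the span reach from its median); the margin speaks of the shift alone and leaves open whether the continuum model is right; with 0.8 kcal/mol of margin on 0.9 kcal/mol, eight cases of ten share the sign of the shift, while its size runs from +0.1 kcal/mol to +1.4 kcal/mol: which way is settled, how far is not. Carried out on this step, the rule gives 6.0 kcal/mol plus 0.9 kcal/mol, that is 6.9 kcal/mol; the calculation in the conductor-like model of acetonitrile gives 6.3 kcal/mol, and that leaves 0.6 kcal/mol, inside the margin; the barrier in the gas phase, left as it is, lies 0.3 kcal/mol from the value computed in the conductor-like model of acetonitrile: nearer than the rule's estimate.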